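`FC(F)(F)[C:9]#[N+:4][S-:8].C[C:5]1=[CH:7]CCCC1=O>>C[C@@:5]12C(=O)CCC[C@@H:7]1[S:8][N:4]=[C:9]2C(F)(F)F`

`C[C:9]#[N+:4][S-:8].C[C:5]1=[CH:7]CCCC1=O>>C[C:9]1=[N:4][S:8][C@@H:7]2CCCC(=O)[C@:5]12C`

The two reactions shown share their class: either one, taken from left to right as drawn, is a 1,3-dipolar cycloaddition of a nitrile sulfide to an alkene.

One swap separates the two: the trifluoromethyl member has a trifluoromethyl group on C9, and the methyl member has a methyl group there. Left-hand side, both members: two separate molecules. One is the nitrile sulfide, a chain C9, N4, S8 with a triple bond C9-N4, a formal positive charge on N4 and a formal negative charge on S8. The other is a ketone with a six-membered ring, identical in the two members. Its ring double bond is C5-C7. C5 stands next to the carbonyl carbon and carries a methyl group of its own; note to self, that one belongs to the ring partner and plays no part in the swap.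

Right-hand side, both members: one molecule with two rings, one six-membered and one five-membered, sharing a bond. C9-C5 and S8-C7 are the new bonds, and the new ring runs C5, C9, N4, S8, C7. The shared bond is C5-C7, which drops to a single bond. C9-N4, triple on the left, stands double on the right. The formal charges on N4 and S8 are gone.

The swapped group sits directly on an atom whose bonds change, C9, on both sides. On the left, C9 holds it at the end of the chain; on the right, C9 holds it in the new ring, between C5 and N4.

Neither the kind of energy nor the level changes: each number is an electronic reaction energy at B3LYP-D3(BJ)/def2-SVP; lower means more negative or less positive, and a lower member is named only where the two differ by more than 1.0 kcal/mol; one definition serves both members: right-hand side less left-hand side, taken between the separate, relaxed molecules of the two sides; the same structures, those optimised in the gas phase, are used in both media.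

The reaction energies in the gas phase are -47.0 kcal/mol (the trifluoromethyl member) and -37.3 kcal/mol (the methyl member); the difference comes to 9.7 kcal/mol, and the lower value belongs to the trifluoromethyl member.

In a conductor-like polarizable continuum model of toluene, -47.1 kcal/mol is computed as the reaction energy of the trifluoromethyl member, -35.3 kcal/mol as that of the methyl member, so that the trifluoromethyl member lies 11.8 kcal/mol lower.

The difference, the methyl member's reaction energy less the trifluoromethyl member's, is itself a reaction energy: that of a formal exchange, the methyl member's reaction run forwards and the trifluoromethyl member's run backwards.

The step from the gas phase to the conductor-like model of toluene changes the reaction energy of the trifluoromethyl member by -0.1 kcal/mol and that of the methyl member by +2.0 kcal/mol; the difference was +9.7 kcal/mol and becomes +11.8 kcal/mol: a change of 2.1 kcal/mol.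

The count for this class covers 1,131 pairs built from 621 reactions: a pair's difference changes by a median of 0.4 kcal/mol, against 1.4 kcal/mol for a reaction energy alone, both as sizes; in eight pairs out of ten the change is 0.8 kcal/mol or less; 879 pairs can be ranked in the gas phase, and in the conductor-like model of toluene the ranking is unchanged in 854, reversed in 1 and lost, as too close, in 24; that count includes this pair.

In the case of one more pair from this class, the difference in the gas phase serves as the estimate in the conductor-like model of toluene, to within 0.8 kcal/mol eight times out of ten; in 854 of the 879 ranked pairs the lower member stays the same; one reaction energy alone shifts by 1.4 kcal/mol in the median, at least double the 0.4 kcal/mol of a difference; the counts compare one setting with the other and give no verdict on the continuum model.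

The rule, applied to this pair, misses by 2.1 kcal/mol, outside the 0.8 kcal/mol allowed; in the gas phase as in the conductor-like model of toluene, the lower reaction energy belongs to the trifluoromethyl member.

How often such an estimate holds was counted on some computed cases of the class; for further cases it may hold less often.

B3LYP-D3(BJ)/def2-SVP puts the gas-phase reaction energies too high: on the same geometries ωB97M-V/def2-TZVP gives -55.7 kcal/mol for the trifluoromethyl member and -45.2 kcal/mol for the methyl member.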